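Which bonds change in `FC(F)(F)c1ccc([C:8]2=[CH:9][C@H:6]3O[C@@H:3]2[CH:2]=[CH:1]3)cc1>>FC(F)(F)c1ccc([C:8]#[CH:9])cc1.o1[cH:6][cH:1][cH:2][cH:3]1`, what stands at the reacting atoms, and what barrier does the step have? The bonds to break are C6-C9 and C3-C8. As drawn, from left to right, this step is a retro-Diels-Alder loss of an alkyne from a 7-oxanorbornadiene to a furan.

The reactant `FC(F)(F)c1ccc([C:8]2=[CH:9][C@@H:6]3[CH:1]=[CH:2][C@H:3]2O3)cc1` is a bicycle of seven ring atoms: six carbons and one oxygen. The oxygen bridges C3 and C6, the two bridgehead carbons, and each of these bears one hydrogen. Two further bridges, each of two carbons, span the same bridgeheads. C1 and C2 form one of them, joined by a double bond, and each bears one hydrogen. C8 and C9 form the other, also joined by a double bond. C3 is bonded to C8 and C6 to C9, and these are the two bonds that break. The six carbons make up a six-membered ring, and the oxygen closes a five-membered ring with each two-carbon bridge. C9 bears one hydrogen. C8 bears the one substituent of the bicycle, a phenyl ring with the trifluoromethyl group in its para position.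

No bond forms in this step. With C6-C9 and C3-C8 gone, C8 and C9 leave the bicycle as a pair. C8-C9 rises to a triple bond, giving the alkyne `[CH:9]#[C:8]c1ccc(C(F)(F)F)cc1`, with the substituted phenyl ring on C8 and one hydrogen on C9. What remains is `[cH:2]1[cH:1][cH:6]o[cH:3]1`, the five-membered ring of the oxygen with C3, C2, C1 and C6. C6-C1 rises to a double bond, C2-C3 rises to a double bond, and C1-C2 drops to a single bond. The oxygen keeps both of its bonds to carbon, and C3 and C6 each keep their hydrogen.

Barriers from the reactant at its lowest located minimum, in electronic energy, in the gas phase, on geometries optimised at B3LYP-D3(BJ)/def2-SVP. From B3LYP-D3(BJ)/def2-SVP to B3LYP-D3(BJ)/def2-TZVP this step's barrier goes from 34.6 kcal/mol to 32.9 kcal/mol: by -1.7 kcal/mol. In its class, 153 steps computed alike, the same change comes to -1.6 kcal/mol in the median and to between -2.4 kcal/mol and -1.2 kcal/mol in eight of ten: this step lies inside that span. For a next step of this class computed alike: add the class's median to the barrier at B3LYP-D3(BJ)/def2-SVP and allow for 0.8 kcal/mol: so near the sum came to the barrier at B3LYP-D3(BJ)/def2-TZVP in eight of ten or more of these steps. For this step too the sum came within the allowance: 33.0 kcal/mol, 0.1 kcal/mol from its barrier at B3LYP-D3(BJ)/def2-TZVP. B3LYP-D3(BJ)/def2-TZVP puts this step's barrier too low: on the same geometries ωB97M-V/def2-TZVP gives 41.5 kcal/mol.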